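`Fc1ccc(-c2cc[n:4][c:5]([N:3]=[N+:9]=[N-:2])c2)cc1`

The question is how high the barrier of this step stands, and how much that number depends on the kind of energy, the level of theory and the medium.

C5 carries the azide chain N3, N9, N2 and is bonded to the ring nitrogen N4 of a pyridine ring, and a fluorophenyl group sits on another carbon of that ring. The step as drawn is `Fc1ccc(-c2cc[n:4][c:5]([N:3]=[N+:9]=[N-:2])c2)cc1>>Fc1ccc(-c2cc[n:4]3[n:2][n:9][n:3][c:5]3c2)cc1`. The new bond N4-N2 closes a ring. The product has a five-membered ring fused to the six-membered ring. The step drawn here, read from left to right, is an azide-tetrazole ring closure.

From these structures, the azide would have to bend out of its straight line and rotate until N2 stood near N4. The lone pair on N4 would then have to overcome repulsion from the end nitrogen. The forecaster reasoned that this bending and this repulsion would set the barrier. The forecaster expected the product to lie below the azide, since the new ring should repay what the pyridine ring would give up.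

Energies are given in electronic energy at ωB97M-V/def2-TZVP//B3LYP-D3(BJ)/def2-SVP in the gas phase, unless something else is named, and a barrier is counted from the reactant at its lowest located minimum. The calculation arrives at a barrier in electronic energy above the reactant at its lowest located minimum at ωB97M-V/def2-TZVP//B3LYP-D3(BJ)/def2-SVP in the gas phase that comes to 20.1 kcal/mol. The blind forecast of 24.0 kcal/mol for the barrier in electronic energy above the reactant at its lowest located minimum at ωB97M-V/def2-TZVP//B3LYP-D3(BJ)/def2-SVP in the gas phase was 3.9 kcal/mol too high.

Now the kind of energy. Adding the zero-point term leaves a barrier in electronic energy with zero-point energy above the reactant at its lowest located minimum at ωB97M-V/def2-TZVP//B3LYP-D3(BJ)/def2-SVP in the gas phase that comes to 19.6 kcal/mol. Next comes a barrier in enthalpy above the reactant at its lowest located minimum at ωB97M-V/def2-TZVP//B3LYP-D3(BJ)/def2-SVP in the gas phase that comes to 19.0 kcal/mol. After that stands a barrier in free energy (harmonic, 1 atm) above the reactant at its lowest located minimum at ωB97M-V/def2-TZVP//B3LYP-D3(BJ)/def2-SVP in the gas phase that comes to 20.5 kcal/mol.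

The treatment of low modes after Grimme gives each vibration an entropy between that of a harmonic oscillator and that of a free rotor, closer to the rotor the softer the vibration, while zero-point energy and enthalpy stay harmonic. That treatment yields a barrier in free energy (low modes after Grimme, 1 atm) above the reactant at its lowest located minimum at ωB97M-V/def2-TZVP//B3LYP-D3(BJ)/def2-SVP in the gas phase that comes to 20.3 kcal/mol. A change of standard state then gives a barrier in free energy (harmonic, 1 M) above the reactant at its lowest located minimum at ωB97M-V/def2-TZVP//B3LYP-D3(BJ)/def2-SVP in the gas phase that comes to 20.5 kcal/mol. The Grimme treatment in that standard state gives a barrier in free energy (low modes after Grimme, 1 M) above the reactant at its lowest located minimum at ωB97M-V/def2-TZVP//B3LYP-D3(BJ)/def2-SVP in the gas phase that comes to 20.3 kcal/mol.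

The level of theory is the next question. The barrier in electronic energy above the reactant at its lowest located minimum in the gas phase, always with the saddle point and the minima on both sides as optimised at B3LYP-D3(BJ)/def2-SVP, comes to 20.6 kcal/mol at B3LYP-D3(BJ)/def2-SVP, 21.2 kcal/mol at M06-2X/6-31G(d), 21.0 kcal/mol at ωB97X-D/6-311+G(d,p), 21.9 kcal/mol at ωB97X-D/def2-TZVP and 20.1 kcal/mol at ωB97M-V/def2-TZVP. Pair by pair, set against B3LYP-D3(BJ)/def2-SVP, M06-2X/6-31G(d)//B3LYP-D3(BJ)/def2-SVP moves the barrier, counted from the reactant at its lowest located minimum, by 0.6 kcal/mol, which counts as about the same, both in electronic energy in the gas phase. In the second pair, set against B3LYP-D3(BJ)/def2-SVP, ωB97X-D/6-311+G(d,p)//B3LYP-D3(BJ)/def2-SVP moves the barrier, counted from the reactant at its lowest located minimum, by 0.4 kcal/mol, which counts as about the same, both in electronic energy in the gas phase. In the third pair, set against B3LYP-D3(BJ)/def2-SVP, ωB97X-D/def2-TZVP//B3LYP-D3(BJ)/def2-SVP raises the barrier, counted from the reactant at its lowest located minimum, by 1.3 kcal/mol, both in electronic energy in the gas phase.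

Solvent comes last. To begin with, going from the gas phase to a conductor-like polarizable continuum model of toluene at B3LYP-D3(BJ)/def2-SVP, in electronic energy, moves the barrier, counted from the reactant at its lowest located minimum, by 0.7 kcal/mol, which counts as about the same. Next, going from the gas phase to the SMD (solvation model based on density) continuum model of toluene at B3LYP-D3(BJ)/def2-SVP, in electronic energy, lowers the barrier, counted from the reactant at its lowest located minimum, by 1.4 kcal/mol. Then, going from the gas phase to a conductor-like polarizable continuum model of acetonitrile at B3LYP-D3(BJ)/def2-SVP, in electronic energy, lowers the barrier, counted from the reactant at its lowest located minimum, by 1.4 kcal/mol. Finally, going from the gas phase to the SMD (solvation model based on density) continuum model of acetonitrile at B3LYP-D3(BJ)/def2-SVP, in electronic energy, lowers the barrier, counted from the reactant at its lowest located minimum, by 2.2 kcal/mol.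

The path ends in the product. The calculation has a reaction energy in electronic energy between the minima at the two ends of the path at ωB97M-V/def2-TZVP//B3LYP-D3(BJ)/def2-SVP in the gas phase that comes to -4.1 kcal/mol. It also has a reaction energy in electronic energy between the separate, relaxed molecules of the two sides at ωB97M-V/def2-TZVP//B3LYP-D3(BJ)/def2-SVP in the gas phase that comes to -4.1 kcal/mol. The geometry's own method yields a reaction energy in electronic energy between the minima at the two ends of the path at B3LYP-D3(BJ)/def2-SVP in the gas phase that comes to 1.5 kcal/mol. The blind forecast of -4.0 kcal/mol for the reaction energy in electronic energy between the separate, relaxed molecules of the two sides at ωB97M-V/def2-TZVP//B3LYP-D3(BJ)/def2-SVP in the gas phase was 0.1 kcal/mol too high, which counts as a hit.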